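A forecaster working blind had the structures of both sides, the list of bonds that change, the level, the medium and the question asked; it had no number from the calculation. The step as drawn is `O=[S@@:1]1[O:6][CH2:8][CH:2]=[CH:7][C@H:4]1c1ncco1>>O=[S:1]=[O:6].c1coc(/[CH:4]=[CH:7]\[CH:2]=[CH2:8])n1`. As drawn, from left to right, this step is a retro-hetero-Diels-Alder loss of sulfur dioxide from a sultine to a diene.

On the left stands a six-membered ring of S1, O6, C8, C2, C7 and C4. S1 carries a doubly bonded oxygen outside the ring and is joined to C4 and to O6. O6 is joined to the methylene carbon C8, C2 and C7 share the ring's double bond, and C4 bears the oxazole ring and a hydrogen. Two bonds break, C4-S1 and C8-O6. S1 keeps O6 and its other oxygen and departs as sulfur dioxide, so O6-S1 rises to a double bond. The four carbons C4, C7, C2 and C8 remain as the diene, in which C4-C7 and C2-C8 rise to double bonds and C7-C2 drops to a single bond. The oxazole ring stays on C4, at one end of the diene, and its own bonds are drawn alike on both sides.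

The forecaster reasoned that the oxazole ring on C4 should stabilise the diene as it develops, and that this should lower the barrier. The forecaster judged the carbon-sulfur bond to be long and weak and the carbon-oxygen bond to be shorter and stronger. The carbon-sulfur bond should then be stretched considerably more at the transition state than the carbon-oxygen bond, and both should be clearly elongated over their reactant values. The forecaster thought sulfur dioxide a good leaving fragment and the products very stable. The step should then be exergonic or nearly so, and the transition state should stand central between the two sides. The forecaster guessed one figure for the barrier and one for each of the two lengths.

The calculation finds that the path has a single stage. The transition state is endo, its reacting atoms form a ring of six atoms, and it has a single imaginary frequency of 401i cm-1. C4-S1 makes up 14% of the stretching of the two breaking bonds in the imaginary mode, while C8-O6 makes up 86% of the stretching of the two breaking bonds in the imaginary mode.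

The next question is how long the two bonds have become. The optimised structures show C4-S1 at 1.91 Å at the reactant end of the path and C4-S1 at 2.45 Å at the transition state. The forecast of 2.45 Å for C4-S1 was exactly right, which counts as a hit. On the oxygen side of the ring the same comparison gives C8-O6 at 1.43 Å at the reactant end of the path and C8-O6 at 1.88 Å at the transition state. The forecast of 2.05 Å for C8-O6 was 0.17 Å too long.

How much of each bond remains at that point is a question of bond orders. Charges are IAO charges and bond orders are Wiberg bond orders in the IAO basis, at B3LYP-D3(BJ)/def2-SVP. Here the bond order of C4-S1 at the transition state, 0.31, is smaller than that of C8-O6, 0.47. Along the carbon chain the transition state has a C4-C7 bond order of 1.31 at the transition state, a C2-C8 bond order of 1.33 and a C7-C2 bond order of 1.52. In the departing fragment it has an O6-S1 bond order of 1.10.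

Charges are compared atom by atom between the two points. The oxygen of the breaking carbon-oxygen bond appears as O6 with a charge of -0.55 e at the reactant end of the path and O6 with a charge of -0.65 e at the transition state. The carbon of that bond appears as C8 with a charge of -0.06 e at the reactant end of the path and C8 with a charge of -0.11 e at the transition state. The carbon end of the other breaking bond appears as C4 with a charge of -0.27 e at the reactant end of the path and C4 with a charge of -0.23 e at the transition state. Its sulfur end appears as S1 with a charge of 1.24 e at the reactant end of the path and S1 with a charge of 1.23 e at the transition state.

How far have the two bonds come by the transition state? C4-S1 has made 62% of its change in bond order, and C8-O6 has made 51% of its change in bond order. On average the two breaking bonds stand at 57% of their change in bond order. The blind forecast that the transition state would be central holds: the transition state is central.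

The remaining questions concern energy. Unless something else is named, barriers are counted from the reactant at its lowest located minimum and given in electronic energy, in the gas phase, at ωB97M-V/def2-TZVP//B3LYP-D3(BJ)/def2-SVP. Between the two sides the calculation has a reaction energy that comes to 3.9 kcal/mol in electronic energy between the separate, relaxed molecules of the two sides at ωB97M-V/def2-TZVP//B3LYP-D3(BJ)/def2-SVP in the gas phase. A continuum medium enters next. Going from the gas phase to the SMD (solvation model based on density) continuum model of acetonitrile at B3LYP-D3(BJ)/def2-SVP, in electronic energy, raises the barrier, counted from the reactant at its lowest located minimum, by 1.3 kcal/mol. For the other solvent, going from the gas phase to the SMD (solvation model based on density) continuum model of toluene at B3LYP-D3(BJ)/def2-SVP, in electronic energy, moves the barrier, counted from the reactant at its lowest located minimum, by 0.4 kcal/mol: the two values count as about the same. The height of the barrier itself is the last question. On the geometries optimised at B3LYP-D3(BJ)/def2-SVP, the saddle point's and those of the minima on both sides, the barrier in electronic energy above the reactant at its lowest located minimum in the gas phase comes to 17.8 kcal/mol at B3LYP-D3(BJ)/def2-SVP, 27.2 kcal/mol at M06-2X/6-311+G(d,p), 27.1 kcal/mol at ωB97X-D/def2-SVP, 24.0 kcal/mol at ωB97X-D/def2-TZVP and 25.7 kcal/mol at ωB97M-V/def2-TZVP. The blind forecast of 30.0 kcal/mol for the barrier in electronic energy above the reactant at its lowest located minimum at ωB97M-V/def2-TZVP//B3LYP-D3(BJ)/def2-SVP in the gas phase was 4.3 kcal/mol too high.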